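A bromine atom, an ethyl group and a methyl ester group are what sit on the reacting carbons in `Br[C:3]#[N+:8][O-:5].CC[C:1]#[C:6]C(=O)OC>>CC[c:1]1[o:5][n:8][c:3](Br)[c:6]1C(=O)OC`. The step drawn here, read from left to right, is a 1,3-dipolar cycloaddition of a nitrile oxide to an alkyne.

What does the nitrile oxide `Br[C:3]#[N+:8][O-:5]` bring to the reaction? Its reacting atoms are a chain of three. C3 carries the bromine atom and is joined by a triple bond to N8, and N8 is joined by a single bond to O5. N8 bears the formal positive charge and O5 the formal negative charge. Bromine is the only group on C3.

What does the alkyne `CC[C:1]#[C:6]C(=O)OC` bring? Its two reacting atoms are C1 and C6, joined by a triple bond. C1 carries the ethyl group. C6 carries the ester group through the carbonyl carbon, and the methyl group of the ester stands on its single-bonded oxygen. Neither alkyne carbon bears a hydrogen, and the two ends of the triple bond carry different groups.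

Which bonds are new? Two bonds form, both between the two molecules. C3-C6 joins the bromine-bearing carbon to the ester-bearing carbon of the alkyne. O5-C1 joins the oxygen of the nitrile oxide to the ethyl-bearing carbon. At the saddle point the reacting atoms C1, C6, C3, N8 and O5 form a ring of five atoms.

What becomes of the bonds already present? C3-N8, a triple bond as drawn, drops to a double bond. C6-C1 also drops to a double bond. N8-O5 is drawn as a single bond on both sides of the arrow, and the formal charges on N8 and O5 are gone from the drawn product.

What is new in `CC[c:1]1[o:5][n:8][c:3](Br)[c:6]1C(=O)OC`? A ring of five atoms is new, and its three carbons bear the ethyl group on C1, the ester group on C6 and the bromine atom on C3.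

Both barriers count from the separated molecules, at B3LYP-D3(BJ)/def2-SVP in the gas phase, with geometries and harmonic frequencies of that level; in this class two molecules meet at the saddle point. Added here is the change in zero-point energy, the energy that a molecule's vibrations keep even at absolute zero. This reaction's barrier: 5.8 kcal/mol in electronic energy, 6.2 kcal/mol with zero-point energy; the correction is +0.4 kcal/mol. 118 reactions of the class are counted: their median correction is +0.6 kcal/mol, and four of five run from +0.3 kcal/mol to +1.0 kcal/mol. What to try on a further reaction of the class: add 0.6 kcal/mol, allow a margin of 0.4 kcal/mol; at least four cases in five stayed inside that. For this reaction the sum is 6.4 kcal/mol, the computed barrier 6.2 kcal/mol: a gap of 0.2 kcal/mol, inside the margin.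

How often such an estimate holds was counted on some computed cases of the class; for further cases it may hold less often.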